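The starting material, `C[N:9](C[CH:6]1C[O:8]1)[CH:4]=O`, is a formamide whose nitrogen carries a methyl group and a methylene arm that ends in an epoxide. The product, `C[N:9]1C[CH:6]1C[O:8][CH:4]=O`, is an aziridine with a methyl group on nitrogen and a formate ester on the side arm. C6-N9 forms, C4-O8 forms, C6-O8 breaks and N9-C4 breaks.

Reactant end of the path, transition state, product end: in that order, the labelled atoms' IAO charges, at B3LYP-D3(BJ)/def2-SVP, in e: C6 0.07, 0.02, -0.04; O8 -0.41, -0.64, -0.33; C4 0.29, 0.31, 0.41; N9 -0.17, -0.09, -0.26. O8 is the epoxide oxygen of the starting material and the single-bonded ester oxygen of the formate; at the transition state O8 is more negative than at the reactant end of the path, by 0.23 e, and than at the product end, by 0.31 e.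

Once more in the order reactant end of the path, transition state, product end, the bonds that change have these Wiberg orders (IAO basis, at B3LYP-D3(BJ)/def2-SVP): C6-N9 0.01, 0.46, 0.98; C4-O8 0.00, 0.16, 1.11; C6-O8 0.93, 0.29, 0.02; N9-C4 1.23, 1.00, 0.01. C6-O8 is the epoxide bond at the ring carbon that holds the side arm, and C4-O8 ties the same oxygen to the formyl carbon; of the bonds that form or break, C6-O8, which breaks, has come furthest at the transition state, 70% of its change in bond order, and C4-O8, which forms, least, 15%. Over the bonds that form or break (C6-N9, C4-O8, C6-O8 and N9-C4) the synchronicity at the transition state comes to 0.63; at 1 all of them would have gone through the same share of their change in bond order. C6-N9 is the bond that closes the three-membered nitrogen ring, and C6-N9 makes up 84% of the stretching of the four forming and breaking bonds in the transition state's imaginary mode (464i cm-1): the largest share. Added up over the changing bonds that end at one atom, the Wiberg orders at the reactant end of the path, at the transition state and at the product end come to: O8 (C4-O8 and C6-O8): 0.93, 0.45, 1.13, lowest at the transition state. Lowest at the transition state, by 0.10 or more against both ends, in 95, neither lowest nor highest by that much in 5, highest in 0: that is how the sum of the orders of an atom's changing bonds stands in every 100 labelled atoms, in the steps computed for this set as this one was, that have two or more such bonds and are more negative at the transition state than at either end of the path; O8 is among the 95 with the lowest sum at the transition state. For this swap of the formyl group from nitrogen to oxygen, with the four reacting atoms in one ring at the transition state, the calculation finds a 70.0 kcal/mol barrier in electronic energy above the minimum at the reactant end of the path at ωB97M-V/def2-TZVP//B3LYP-D3(BJ)/def2-SVP in the gas phase.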